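The case begins with `[H]/N=C(C)/C(N)=C\C`, written with labels on the atoms that take part as `[H]/N=[C:6](/[C:1](N)=[CH:7]\C)[CH3:5]`. As drawn, it is an open chain of atoms with no ring. C6 is the carbon of an imine group; it carries the methyl carbon C5 and is singly bonded to C1. C1 carries an amino group and is doubly bonded to C7. C7 in turn carries a methyl group of its own and the hydrogen H7. Which bonds does the opening step change? In step 1 C5-C7 forms and C5-C6 breaks. The methyl group of C5 is bonded to C6 in the reactant and to C7 in the product, and C1 stands between these two carbons.

The product is `CC(C)C(N)=C=N`, with labels `C[CH:7]([C:1](N)=[C:6]=N)[CH3:5]`. Read off this drawing, C7 is a saturated carbon whose four neighbours are two methyl groups, H7 and C1. C6 bears no methyl group and is drawn with two double bonds, one to nitrogen and one to C1. Between the two drawings of the opening step, C1-C6 rises to a double bond and C1-C7 drops to a single bond. The amino group on C1 and the nitrogen on C6 are drawn where they were.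

How high does the saddle point between these two drawings lie? At B3LYP-D3/TZVP in the gas phase, all energies are electronic energies, without zero-point or thermal corrections; a barrier counts from the molecule before its step, optimised on its own. Energies: the RGD1 data set's own, at B3LYP-D3/TZVP; bond orders and charges: ours, at B3LYP-D3(BJ)/def2-SVP on its geometries; the set tied each saddle point to its reaction by a trained classifier and reports no path followed from any of them at a DFT level. The data set lists step 2 in the opposite direction: there the side told here as the reactant is listed as the product, and the barrier told here is counted from the data set's own energies of the saddle point and of that side. For the methyl shift the computed result is a barrier of 89.8 kcal/mol for step 1. The back reaction has a reverse barrier of 75.3 kcal/mol for step 1. The two sides give a reaction energy of 14.6 kcal/mol for step 1.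

At the saddle point the reacting atoms C5, C6, C1 and C7 form a ring of four atoms. How far is the methyl carbon from each of its two partners there? The optimised structure has 2.25 Å for C5-C7 and 2.15 Å for C5-C6 at the saddle point of step 1. Distances alone do not say what is shared between two atoms, and a definition is needed at this point: the charges are IAO charges and the bond orders are of Wiberg's kind, in the IAO basis, at B3LYP-D3(BJ)/def2-SVP on the data set's geometries. On that scale the methyl carbon has a C5-C7 bond order of 0.42 at the saddle point of step 1 and a C5-C6 bond order of 0.44. The carbon backbone of the ring shows a C1-C6 bond order of 1.36 and a C1-C7 bond order of 1.28. These figures describe one still picture. Is this saddle point tied to its two sides by anything beyond the classifier's word? That question stays open.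

The labels are carried from one step into the next, so that an atom has one label throughout. Where a molecule has several like atoms, which of them gets the label is our convention, no finding.

The second step takes `C[CH:7]([CH3:5])[C:1](N)=[C:6]=N` as its reactant. In that drawing H7 is bonded to C7, and C6 bears no hydrogen at all. In step 2 C6-H7 forms and C7-H7 breaks. The product is `[H]/N=C/C(N)=C(C)C`, with labels `[H]/N=[CH:6]/[C:1](N)=[C:7](C)[CH3:5]`. In this drawing C6 is an imine carbon that bears the former H7 and is singly bonded to C1. C1 bears the amino group and is doubly bonded to C7. C7 bears two methyl groups, C5 among them, and no hydrogen. Between the two drawings of the second step, C1-C6 drops to a single bond and C1-C7 rises to a double bond. The cumulated pair of double bonds at C6 is absent from the product.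

The hydrogen shift comes out with a barrier of 54.2 kcal/mol for step 2. Its back reaction has a reverse barrier of 67.9 kcal/mol for step 2. For its two sides the calculation gives a reaction energy of -13.7 kcal/mol for step 2.

Here too the reacting atoms, H7, C7, C1 and C6, form a ring of four atoms at the saddle point. Where does H7 stand between its two carbons? The computed geometry shows 1.49 Å for C7-H7 and 1.42 Å for C6-H7 at the saddle point of step 2. This hydrogen has a C7-H7 bond order of 0.42 and a C6-H7 bond order of 0.46. The backbone shows a C1-C6 bond order of 1.38 and a C1-C7 bond order of 1.19.

From the first structure to the last, by the labels: C5-C7 and C6-H7 are there at the end and were not at the start; C5-C6 and C7-H7 were there at the start and are not at the end.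

With the last side reached, the energies of the two steps can be laid on one scale. What that scale is worth has to be said beforehand. This chain is our joining of separate entries of the data set: one entry's product is the next entry's reactant, and its energies in the two entries agree within 0.05 kcal/mol. Whether a molecule would take this road is not something that the numbers say. On the second saddle point: the product of step 1 lies 14.6 kcal/mol above the starting molecule; step 2's barrier is 54.2 kcal/mol; so its saddle point lies 68.8 kcal/mol above the starting molecule. On the last side: this chain ends about level with the starting molecule: the two differ by 0.9 kcal/mol. On the two barriers side by side: judged by electronic energy, step 1 is the slowest step of this chain: its barrier, 89.8 kcal/mol, is the largest, and it is also the largest rise to any later saddle point. On the top of this road: no point of this chain lies higher than the saddle point of step 1, 89.8 kcal/mol above the starting molecule.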